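`COC(=O)[CH:8]=[C:5](C)C.C[C:7](=[O:2])[O:6][OH:10]>>COC(=O)[C@@H:8]1[C:5](C)(C)[O:10]1.C[C:7]([OH:2])=[O:6]`

`CC(=O)O[CH:8]=[C:5](C)C.C[C:7](=[O:2])[O:6][OH:10]>>CC(=O)O[C@@H:8]1[C:5](C)(C)[O:10]1.C[C:7]([OH:2])=[O:6]`

The pair shown is made of two reactions of a single class: each time, from left to right as drawn, an epoxidation of an alkene by a peracid (the Prilezhaev reaction).

The single change between the two structures lies in the group on C8: a methoxycarbonyl group in the methoxycarbonyl member, joined to C8 through its carbonyl carbon, and an acetoxy group in the acetoxy member, joined to C8 through its ester oxygen. On the left-hand side of each reaction stand an alkene and peracetic acid. The alkene has the double bond C8-C5, with a hydrogen and the varied group on C8 and two methyl groups on C5. In the peracid, C7 bears the carbonyl oxygen O2 and the oxygen O6; O6 is joined to O10, which carries H10. On the right-hand side stand an epoxide, a three-membered ring, and acetic acid. In both members the new bonds are C8-O10, C5-O10 and H10-O2, while O10-H10 and O10-O6 are lost. C8-C5 drops to a single bond, O6-C7 rises to a double bond, and C7-O2 drops to a single bond. The varied group stands directly on C8 on both sides: on an alkene carbon on the left, on a ring carbon of the epoxide on the right. C8 is an atom whose bonds change, and C5 lies next to the group's point of attachment. The atoms of the group itself are not among those whose bonds change.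

At neither level is a structure relaxed again: reactants and products stand as optimised at B3LYP-D3(BJ)/def2-SVP; which member has the lower, that is the more negative, reaction energy is said only for differences above 1.0 kcal/mol; the four reaction energies are electronic energies, computed for the gas phase; either member's reaction energy is a difference between the separate, relaxed molecules of the two sides: right-hand side less left-hand side. At M06-2X/def2-TZVP, -51.9 kcal/mol is computed as the reaction energy of the methoxycarbonyl member, -56.8 kcal/mol as that of the acetoxy member, so that the acetoxy member lies 4.9 kcal/mol lower. For the reaction energy at ωB97M-V/def2-TZVP the calculation returns -48.9 kcal/mol for the methoxycarbonyl member and -54.8 kcal/mol for the acetoxy member, so that the acetoxy member lies 5.9 kcal/mol lower. On paper, the acetoxy member's reaction forwards and the methoxycarbonyl member's backwards add up to an exchange, whose energy is the acetoxy member's reaction energy less the methoxycarbonyl member's. The methoxycarbonyl member's reaction energy shifts by +3.0 kcal/mol between M06-2X/def2-TZVP and ωB97M-V/def2-TZVP; the acetoxy member's shifts by +2.0 kcal/mol; the difference between the two changes by 1.0 kcal/mol, from -4.9 kcal/mol to -5.9 kcal/mol. From 492 reactions of this class 756 pairs were formed and counted: this change of level shifts a reaction energy by 3.1 kcal/mol and the difference within a pair by 0.2 kcal/mol, median sizes; in eight pairs out of ten the difference changes by at most 0.4 kcal/mol; ranking is possible at M06-2X/def2-TZVP for 420 pairs: at ωB97M-V/def2-TZVP the ranking comes out the same in 391, opposite in none, too close to call in 29; this pair was itself counted for the class. Looking ahead to the next pair of this class, the difference at M06-2X/def2-TZVP is kept as the estimate at ωB97M-V/def2-TZVP, with 0.4 kcal/mol either way covering eight cases out of ten; the lower member stays the lower in 391 of 420 pairs that can be ranked; single reaction energies are shifted at least twice as much, 3.1 kcal/mol against 0.2 kcal/mol in the median; agreement between the two settings is counted; the accuracy of either level is a separate matter. This pair: a change of 1.0 kcal/mol in the difference, outside the 0.4 kcal/mol that covers eight pairs in ten; the acetoxy member stays the lower member, at M06-2X/def2-TZVP and at ωB97M-V/def2-TZVP.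

How often such an estimate holds was counted on some computed cases of the class; for further cases it may hold less often.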